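`Cl[C:2]([CH:7]=[CH2:5])=[CH2:1].CN(C)C(=O)C[CH:4]=[O:8]`

Six atoms, C1, C2, C7, C5, C4 and O8, form the ring of reacting atoms at the saddle point of this reaction: `Cl[C:2]([CH:7]=[CH2:5])=[CH2:1].CN(C)C(=O)C[CH:4]=[O:8]>>CN(C)C(=O)C[C@@H:4]1[CH2:5][CH:7]=[C:2](Cl)[CH2:1][O:8]1`.

As drawn, from left to right, this step is a hetero-Diels-Alder reaction of a diene with a heterodienophile.

Start with the two partners as drawn. On one side sits the diene `[CH2:5]=[CH:7][C:2](=[CH2:1])Cl`, a chain of four carbons running C1, C2, C7, C5, with chlorine on C2. On the other sits `CN(C)C(=O)C[CH:4]=[O:8]`, which brings the carbon-oxygen double bond C4-O8 and carries a dimethylamide group one methylene away from C4. Two new bonds form, C5-C4 and C1-O8. C4-O8 drops to a single bond, as do C5-C7 and C2-C1, and C7-C2 rises to a double bond. The product `CN(C)C(=O)C[C@@H:4]1[CH2:5][CH:7]=[C:2](Cl)[CH2:1][O:8]1` is a six-membered ring holding one oxygen, with the chlorine still on C2 and the amide side chain on C4.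

Anyone planning this step has two questions. How high is the barrier? And how far does that number depend on the level of theory used to get it? The saddle point and the minima on both sides were optimised at B3LYP-D3(BJ)/def2-SVP. The other two levels, PBE0-D3(BJ)/def2-TZVP and ωB97X-D/6-311+G(d,p), are single points on those same structures.

One convention for the energies: what follows is electronic energy at B3LYP-D3(BJ)/def2-SVP in the gas phase, with each barrier counted from the separated molecules, wherever nothing else is named.

Take the first single point. In electronic energy in the gas phase, the change from B3LYP-D3(BJ)/def2-SVP to PBE0-D3(BJ)/def2-TZVP//B3LYP-D3(BJ)/def2-SVP moves the barrier, counted from the separated molecules, by 0.8 kcal/mol: the two values count as about the same.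

Next comes the second single point. In electronic energy in the gas phase, the change from B3LYP-D3(BJ)/def2-SVP to ωB97X-D/6-311+G(d,p)//B3LYP-D3(BJ)/def2-SVP raises the barrier, counted from the separated molecules, by 5.2 kcal/mol.

That leaves the heights a planner writes down: the barrier in electronic energy above the separated molecules in the gas phase, always with the saddle point and the minima on both sides as optimised at B3LYP-D3(BJ)/def2-SVP, comes to 20.3 kcal/mol at B3LYP-D3(BJ)/def2-SVP, 21.1 kcal/mol at PBE0-D3(BJ)/def2-TZVP and 25.5 kcal/mol at ωB97X-D/6-311+G(d,p).

A separate question remains. Where does the product land relative to the two starting materials?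

The optimised structures themselves give a reaction energy of -29.2 kcal/mol at B3LYP-D3(BJ)/def2-SVP in the gas phase, in electronic energy, between the separate, relaxed molecules of the two sides. The first single point gives a reaction energy of -31.9 kcal/mol at PBE0-D3(BJ)/def2-TZVP//B3LYP-D3(BJ)/def2-SVP in the gas phase, in electronic energy, between the separate, relaxed molecules of the two sides. The second single point gives a reaction energy of -28.9 kcal/mol at ωB97X-D/6-311+G(d,p)//B3LYP-D3(BJ)/def2-SVP in the gas phase, in electronic energy, between the separate, relaxed molecules of the two sides.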